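In `[N-:6]=[N+:4]=[O:7].CC(C)OC(=O)[CH:3]=[CH2:5]>>CC(C)OC(=O)[C@H:3]1[N:6]=[N:4][O:7][CH2:5]1`, an isopropyl ester group sits directly on one of the two reacting carbons, and the other reacting carbon carries only hydrogens. As drawn, from left to right, this step is a 1,3-dipolar cycloaddition of nitrous oxide to an alkene.

Nitrous oxide, `[N-:6]=[N+:4]=[O:7]`, is a chain of three atoms, with N4 in the centre and N6 and O7 at the two ends. It is drawn with a negative formal charge on N6, a positive formal charge on N4, and no formal charge on O7. Both links of the chain are drawn as double bonds. The alkene, `CC(C)OC(=O)[CH:3]=[CH2:5]`, has its double bond between C3 and C5. C3 bears one hydrogen and the carbonyl carbon of the ester group, while C5 is a methylene end with two hydrogens and no substituent. The isopropyl group stands on the single-bonded oxygen of the ester, away from both reacting carbons.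

Two bonds form in the same step. O7-C5 is a new bond that joins the oxygen end of the chain to the methylene end of the alkene, and N6-C3 is a new bond that joins the nitrogen end to the carbon bearing the ester group. O7-N4 drops to a single bond, and C5-C3 drops to a single bond. N6-N4 is drawn as a double bond on both sides of the arrow. The product, `CC(C)OC(=O)[C@H:3]1[N:6]=[N:4][O:7][CH2:5]1`, carries no formal charges and holds a new ring of five atoms, with the ester group outside the ring on C3, now a stereocentre.

The geometries come from B3LYP-D3(BJ)/def2-SVP; the barriers, electronic energies in the gas phase, count from the separated molecules. 22.8 kcal/mol at B3LYP-D3(BJ)/def2-SVP, 25.8 kcal/mol at B3LYP-D3(BJ)/def2-TZVP: this step's barrier moves by +3.0 kcal/mol between the two. Among the 75 steps of its class computed alike the median move is +3.5 kcal/mol; between +3.0 kcal/mol and +4.0 kcal/mol lie eight of ten: this step lies at the lower edge of that span. For a next step of this class computed alike: add the class's median to the barrier at B3LYP-D3(BJ)/def2-SVP and allow for 0.5 kcal/mol: in eight of ten or more of these steps the sum lay that near the barrier at B3LYP-D3(BJ)/def2-TZVP. On this step itself 22.8 kcal/mol with the median added gives 26.3 kcal/mol, 0.5 kcal/mol from the 25.8 kcal/mol at B3LYP-D3(BJ)/def2-TZVP: within that allowance; without the median added the miss is 3.0 kcal/mol; this step is one of the 75 steps counted.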